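The groups on the reacting atoms can be read straight off the reaction as drawn: `C[C:1]#[N+:4][CH2-:5].COC(OC)[C:9]#[C:2]C>>COC(OC)[C:9]1=[C:2](C)[C:1](C)=[N:4][CH2:5]1`. As drawn, from left to right, this step is a 1,3-dipolar cycloaddition of a nitrile ylide to an alkyne. The ylide has a methyl group on C1, and C1 is joined by a triple bond to N4, which bears the formal positive charge. N4 is also bonded to C5, a methylene end with two hydrogens and the formal negative charge. The alkyne has its triple bond between C2 and C9. A methyl group sits on C2. On C9 sits a carbon bearing one hydrogen and two methoxy groups. Two bonds form in this step: C1-C2 joins the methyl-bearing end of the ylide to the methyl-bearing end of the alkyne, and C5-C9 joins the methylene end to the alkyne carbon that carries the two methoxy groups on its neighbour. The product is a neutral five-membered ring of C1, C2, C9, C5 and N4. In it, C2-C9 is a double bond, C1 bears a double bond to N4, and C5 is a ring methylene with no formal charge. Measured from the separated molecules, the two barriers share one level, B3LYP-D3(BJ)/def2-SVP, which also gave geometries and harmonic frequencies; each gas counts as ideal, 1 atm, 298.15 K; in this class two molecules meet at the saddle point. Three terms lead from the electronic barrier to the free energy of activation: zero-point energy, thermal enthalpy, and minus the temperature times the entropy, each as a change. A correction of +13.8 kcal/mol leads from this step's barrier of 4.9 kcal/mol in electronic energy to 18.7 kcal/mol in free energy. The entropy term alone comes to +13.3 kcal/mol: at the saddle point two molecules move as one unit, and free motion has turned into vibration. Over 167 counted steps of the class: a median correction of +12.6 kcal/mol, +11.6 kcal/mol to +13.7 kcal/mol for four in five; this step's correction lies over that range. For a further step of the class: its electronic barrier plus 12.6 kcal/mol, margin 1.1 kcal/mol: enough in at least four of five counted steps. Checked on this step itself: 17.5 kcal/mol from the rule, 18.7 kcal/mol from the calculation, a distance of 1.2 kcal/mol, outside the margin.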